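On seeing `FC(F)(F)/[CH:4]=[CH:1]/CCC/[CH:6]=[CH:7]/[CH:2]=[CH:8]/Cl>>FC(F)(F)[C@@H:4]1[C@H:1]2CCC[C@H:6]2[CH:7]=[CH:2][C@H:8]1Cl`, the forecaster thought first of the three-carbon tether. As drawn, from left to right, this step is an intramolecular Diels-Alder reaction.

What can be read off the drawing before anything is assumed? The diene runs through C6, C7, C2 and C8, and the alkene is C4 and C1. A trifluoromethyl group stands on C4 and a chlorine on C8. C6-C1 and C8-C4 form. C7-C2 rises to a double bond, and C6-C7, C2-C8 and C1-C4 each drop to a single bond. The product as drawn has a five-membered ring fused to a six-membered ring.

How high should the climb be? The forecaster reasoned that the tether would hold the partners in a favourable arrangement and would pay much of the entropic cost in advance. It thought the trifluoromethyl group would drain electron density from the alkene and lower the barrier. The chlorine was thought to leave the diene reactive enough. The forecaster based its figure for the barrier on these points.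

How long should the two forming bonds be at the saddle point? The forecaster reasoned that C6-C1 would be the shorter one because it would close the ring containing the tether and would join the two carbons held closest by it. The forecaster expected the trifluoromethyl group and the chlorine to keep C8 and C4 farther apart.

Where on the path should the saddle point sit? The forecaster pictured both forming bonds still stretched beyond single-bond length, with the pi systems clearly engaged; it concluded that the transition state would be central.

What has to be settled before any of this can be checked? The terms of comparison come first: the level is PBE0-D3(BJ)/def2-SVP//B3LYP-D3(BJ)/def2-SVP in the gas phase, the energies are given in electronic energy and a barrier is counted from the reactant at its lowest located minimum, unless something else is named. What lies between the two ends of the reaction? The path has a single stage.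

So how high is that one climb? The calculation gives a barrier that comes to 21.1 kcal/mol in electronic energy above the reactant at its lowest located minimum at PBE0-D3(BJ)/def2-SVP//B3LYP-D3(BJ)/def2-SVP in the gas phase. The blind forecast of 24.0 kcal/mol for the barrier in electronic energy above the reactant at its lowest located minimum at PBE0-D3(BJ)/def2-SVP//B3LYP-D3(BJ)/def2-SVP in the gas phase proved 2.9 kcal/mol too high.

And where does the path end? The product stands at a -45.1 kcal/mol reaction energy in electronic energy between the reactant and the product, each at its lowest located minimum at PBE0-D3(BJ)/def2-SVP//B3LYP-D3(BJ)/def2-SVP in the gas phase.

Now for the geometry. The ring fusion at the saddle point is cis. How long is each forming bond there? The optimised structure has C6-C1 measuring 2.19 Å at the transition state. The forecast of 2.15 Å for C6-C1 proved 0.04 Å too short, which counts as a hit.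

The second forming bond needs the same test, and here the structure has C8-C4 measuring 2.32 Å. The forecast of 2.40 Å for C8-C4 proved 0.08 Å too long, which counts as a hit.

A length needs a yardstick, and the finished bonds supply one: C6-C1 measuring 1.56 Å at the product end of the path, and C8-C4 measuring 1.54 Å.

Lengths are one measure, and the bonding itself is another, for which the bond orders are of Wiberg's kind, in the IAO basis and the charges are IAO charges, at B3LYP-D3(BJ)/def2-SVP. The forming bonds carry a bond order of 0.38 for C6-C1 at the transition state and a bond order of 0.33 for C8-C4. The three bonds drawn double in the reactant carry a bond order of 1.46 for C1-C4, a bond order of 1.44 for C6-C7 and a bond order of 1.46 for C2-C8. The bond joining C7 and C2 carries a bond order of 1.41 for C7-C2.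

How do those orders translate into progress along the path? C6-C1 has made 38% of its change in bond order, and C8-C4 has made 34% of its change in bond order. On average the two forming bonds stand at 36% of their change in bond order. On the position of the saddle point, the blind forecast that the transition state would be central does not hold: the saddle point is early. On the same geometries the more reliable ωB97M-V/def2-TZVP gives this step a barrier of 28.8 kcal/mol and a reaction energy of -37.5 kcal/mol.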